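What can be read off the drawing, before any energy is asked for? The reaction as drawn is `C[C:3]1(C)[NH:4][CH:2](O)[C:8]1(C)C>>C[C:3](C)=[NH:4].C[C:8](C)=[CH:2]O`. The reactant is a four-membered ring of C3, N4, C2 and C8. C3 and C8 each bear two methyl groups, and they are bonded to each other. C2 bears the hydroxyl group and one hydrogen, and N4 bears one hydrogen. All four ring atoms are reacting atoms, so every substituent sits on or right next to a bond that changes. Reading the two sides against each other, two bonds break, C3-C8 and C2-N4, and no bond forms. C3-N4 rises to a double bond in the imine. C8-C2 rises to a double bond in the enol, which keeps the hydroxyl group on C2.

The drawing gives the bonds and stops there. What could one say about the route from this alone? The forecaster reasoned that a synchronous fragmentation of a saturated four-membered ring would be disfavoured. It judged C3-C8 to be the weakest ring bond on account of the two fully substituted carbons at its ends. Stretching that bond would leave incipient radical character at C3, and the forecaster reasoned that the nitrogen lone pair would stabilise it. Breaking C2-N4 first should give charge separation or radical character with less support. The forecaster therefore expected C3-C8 to stretch well ahead of C2-N4. It pictured a saddle with C3-C8 essentially gone and C2-N4 only beginning to lengthen. The second bond was expected to give way beyond the saddle, and that would make the path run in two stages. With one bond largely broken and the other largely intact, the saddle should be central. The forecaster reasoned that the barrier would be that of a tertiary carbon-carbon cleavage assisted by stabilisation from nitrogen and hydroxyl.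

Four things now need checking: the position of the saddle, its height, the number of stages and the sequence of the bonds. Each needs a number, and numbers need a convention. What follows is electronic energy at B3LYP-D3(BJ)/def2-SVP in the gas phase wherever nothing else is named, with each barrier counted from the minimum at the reactant end of the path. Length alone is a thin measure of how far a bond has gone, and a second one comes in here: the bond orders are of Wiberg's kind, in the IAO basis.

The first place to look is a point on the way up, at the two bonds that break, C3-C8 and C2-N4. In the calculation, 22% into the stretch of the path in which the bonds change, the electronic energy at B3LYP-D3(BJ)/def2-SVP in the gas phase stands at 33.1 kcal/mol above the minimum at the reactant end of the path; C3-C8 is 1.79 Å long (bond order 0.87), C2-N4 is 1.76 Å long (0.85).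

Where on this stretch does the summit stand? The transition state comes at 75% of the stretch of the path in which the bonds change. The blind forecast that the transition state would be central does not hold: judged by how far the bond changes have come, the transition state is late.

How high is that summit? The saddle carries a barrier of 74.8 kcal/mol in electronic energy above the minimum at the reactant end of the path at B3LYP-D3(BJ)/def2-SVP in the gas phase. Beside it stands a barrier of 80.8 kcal/mol in electronic energy above the minimum at the reactant end of the path at ωB97M-V/def2-TZVP//B3LYP-D3(BJ)/def2-SVP in the gas phase. Turning to the height of the saddle, the blind forecast of 50.0 kcal/mol for the barrier in electronic energy above the minimum at the reactant end of the path at B3LYP-D3(BJ)/def2-SVP in the gas phase was 24.8 kcal/mol too low.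

Do the two ring bonds go one after the other, or in a single movement? The place to look is the midpoint of each bond's change. C3-C8 reaches half of its change at 71% of the stretch of the path in which the bonds change, and C2-N4 reaches half of its change at 67% of that stretch. The blind forecast that the path would run in two stages does not hold: along the path the bonds change in one stage. For the sequence of the two ring bonds, the forecast that C3-C8 would change before C2-N4 along the path stays open: the calculation does not settle it.

What remains of C3-C8 and C2-N4 on the far side of the saddle? 97% into the stretch of the path in which the bonds change, the electronic energy at B3LYP-D3(BJ)/def2-SVP in the gas phase stands at 60.5 kcal/mol above the minimum at the reactant end of the path; C3-C8 is 2.28 Å long (bond order 0.06), C2-N4 is 2.24 Å long (0.05). At 97% of that stretch the path is not yet at its end: the energy there lies 51.1 kcal/mol above the minimum at the product end of the path. The calculation gives a reaction energy in electronic energy between the minima at the two ends of the path at B3LYP-D3(BJ)/def2-SVP in the gas phase that comes to 9.4 kcal/mol.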